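The bonds to be made and broken here go by the atom labels of the drawn reaction: `C/[N+:5]([CH2-:7])=[CH:8]\C#N.N#CC[CH:4]=[CH2:2]>>C[N:5]1[CH2:7][C@@H:4](CC#N)[CH2:2][C@H:8]1C#N`. The step drawn here, read from left to right, is a 1,3-dipolar cycloaddition of an azomethine ylide to an alkene. Two bonds have to be made, C8-C2 and C7-C4, and no bond breaks outright. C2-C4 is the double bond of the alkene, and it drops to a single bond.

Take the ylide, `[CH2-:7]/[N+:5](C)=[CH:8]/C#N`, along its three central atoms: C7, N5 and C8. The nitrogen, N5, carries a methyl group and a formal positive charge. It is joined by a single bond to C7, a methylene carbon with a formal negative charge, and by a double bond to C8, which bears one hydrogen and a cyano group. The alkene, `[CH2:2]=[CH:4]CC#N`, has one substituent: C2 is its methylene end with two hydrogens, and C4 bears one hydrogen and a cyanomethyl group.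

As drawn, the ylide carbon with the cyano group, C8, joins the methylene end of the alkene, C2. The methylene end of the ylide, C7, joins the substituted alkene carbon, C4. The product, `C[N:5]1[CH2:7][C@@H:4](CC#N)[CH2:2][C@H:8]1C#N`, has a new five-membered ring of N5, C7, C4, C2 and C8. N5 is now neutral, with three single bonds, one of them to its methyl group. C8 keeps its cyano group and C4 its cyanomethyl group, each beside one hydrogen, and both carbons are drawn as stereocentres. C2 stands between them as a ring methylene.

Electronic energies in the gas phase, barriers from the complex of the two partners; both levels on geometries from B3LYP-D3(BJ)/def2-SVP. The two molecules first bind to a complex that lies 7.8 kcal/mol below them at B3LYP-D3(BJ)/def2-SVP; the saddle point lies above that complex and 2.3 kcal/mol below the separated molecules: hence the barriers here count from the complex. Keep basis-set superposition in mind: with a double-zeta basis, partners that sit close use each other's basis functions, so the complex and the saddle point both come out a few kcal/mol too low relative to the separated molecules. Between B3LYP-D3(BJ)/def2-SVP and B3LYP-D3(BJ)/def2-TZVP this step's barrier moves by +1.7 kcal/mol: from 5.5 kcal/mol to 7.2 kcal/mol. In its class, 308 steps computed alike, the same change comes to +1.4 kcal/mol in the median and to between +0.8 kcal/mol and +1.9 kcal/mol in eight of ten: this step lies inside that span. In eight of ten or more of these steps the class's median, added to the barrier at B3LYP-D3(BJ)/def2-SVP, gave the barrier at B3LYP-D3(BJ)/def2-TZVP to within 0.6 kcal/mol: on a next step of the class computed alike allow for that much. For this step the sum is 6.9 kcal/mol and the barrier at B3LYP-D3(BJ)/def2-TZVP 7.2 kcal/mol: 0.3 kcal/mol apart, within the allowance; without the median added the miss is 1.7 kcal/mol; this step is one of the 308 steps counted.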